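What could the forecaster see? The structures, the bonds that change, the level, the medium and the question asked. What could it not see? Any number of the calculation. I start from the same place and take one thing at a time.

The step as drawn: `CC(=O)[N-:9]/[N+:2](C)=[N:5]/C.CO[CH:1]=[CH2:3]>>CO[C@@H:1]1[N:5](C)[N:2](C)[N:9](C(C)=O)[CH2:3]1`. As drawn, from left to right, this step is a 1,3-dipolar cycloaddition of an azimine to an alkene. Partner A is `C/[N:5]=[N+:2](\C)[N-:9]C(C)=O`, which bears N2, N5 and N9, and partner B is `[CH2:3]=[CH:1]OC`, which bears C1 and C3.

I read partner A along its chain of three nitrogens. N9 carries the acetyl group and the formal negative charge. N2 stands in the middle, with a methyl group and the formal positive charge. N5 is the other end of the chain. It carries a methyl group and has a double bond to N2. Partner B is short. C1 bears the methoxy group, and C3 is the methylene end.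

Now the bonds. N5-C1 forms and N9-C3 forms, so two bonds form. C1-C3 drops to a single bond, and N5-N2 drops to a single bond. The product is a ring of five atoms: C1, N5, N2, N9 and C3. That much is plain from the drawing. Everything from here on needs a reason or a number.

The forecaster reasoned that the methoxy oxygen pushed electron density onto C3. It reasoned that the acetyl group drew density away from N9. The forecaster concluded that the carbon end should reach for the acylated nitrogen. It expected N9-C3 to be considerably more developed than N5-C1 at the transition state. C1 would lag, with partial cationic character that the oxygen should support. The forecaster guessed one length for each forming bond, with N5-C1 clearly the longer. The forecaster judged the azimine a reactive dipole with a weak nitrogen framework. Two strong new bonds should make the step quite exothermic. The transition state should then lie early, with both forming bonds still long. From this the forecaster guessed a figure for the barrier above the complex.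

Now to the saddle point. The path runs in one stage. I begin at the methylated end of the chain. The optimised structure places N5-C1 at 2.15 Å at the transition state. The forecast of 2.50 Å for N5-C1 was 0.35 Å too long. Now the acetylated end. The calculation places N9-C3 at 2.05 Å. The forecast of 2.10 Å for N9-C3 was 0.05 Å too long, which counts as a hit. I want a scale for these two distances. For scale, the calculation has N5-C1 at 1.46 Å at the product end of the path and N9-C3 at 1.46 Å.

How far along are the bonds? By bond order is meant the Wiberg bond order in the IAO basis, by charge the IAO charge, at B3LYP-D3(BJ)/def2-SVP. The saddle point carries a bond order of 0.37 for N5-C1 at the transition state and a bond order of 0.41 for N9-C3. The bonds inside the two partners stand at a bond order of 1.31 for N5-N2, a bond order of 1.43 for C1-C3 and a bond order of 1.21 for N2-N9. I turn the forming bonds into progress. N5-C1 has covered 38% of the way to its product bond order, and N9-C3 has covered 41% of the way to its product bond order. At the transition state, N9-C3 and N5-C1 are about equally far along. They are more evenly developed than the forecaster expected. The two forming bonds have made 40% of their change in bond order on average at the transition state. The blind forecast that the transition state would be early holds: the saddle point is early.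

Where does the charge go? Partner A has taken up 0.07 e of charge at the transition state, and partner B has given up 0.07 e of charge at the transition state. I pair each atom with itself. On the acetylated end the calculation has N9 with a charge of -0.35 e at the reactant end of the path and N9 with a charge of -0.22 e at the transition state. On the methylene end it has C3 with a charge of -0.38 e at the reactant end of the path and C3 with a charge of -0.26 e at the transition state.

The energy remains. The setting, unless another is named: electronic energy, ωB97M-V/def2-TZVP//B3LYP-D3(BJ)/def2-SVP, the gas phase, with a barrier measured from the complex of the two partners. I take the whole step before the climb. For the whole step the calculation gives a -40.4 kcal/mol reaction energy in electronic energy between the minima at the two ends of the path at ωB97M-V/def2-TZVP//B3LYP-D3(BJ)/def2-SVP in the gas phase.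

How high is the climb? The barrier in electronic energy above the complex of the two partners in the gas phase, always with the saddle point and the minima on both sides as optimised at B3LYP-D3(BJ)/def2-SVP, comes to 17.9 kcal/mol at B3LYP-D3(BJ)/def2-SVP, 23.8 kcal/mol at M06-2X/def2-TZVP, 19.0 kcal/mol at PBE0-D3(BJ)/def2-TZVP, 20.5 kcal/mol at ωB97X-D/def2-SVP and 23.5 kcal/mol at ωB97M-V/def2-TZVP. The blind forecast of 14.0 kcal/mol for the barrier in electronic energy above the complex of the two partners at ωB97M-V/def2-TZVP//B3LYP-D3(BJ)/def2-SVP in the gas phase was 9.5 kcal/mol too low.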